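Start with the drawing and read the groups at the reacting atoms: in `C#[C:8][CH:6](C[C:3](O)=[O:7])[NH2:4]>>[H]/[N:4]=[CH:6]/C[C:3](O)([OH:7])[C:8]#C` C6 carries a hydrogen, the amino group of N4 and the ethynyl group through C8, and one methylene carbon links C6 to the acid carbon C3, which holds a hydroxyl group and the carbonyl oxygen O7. In this step a carbon-carbon bond forms, a hydrogen-oxygen bond forms, a carbon-carbon bond breaks, a hydrogen-nitrogen bond breaks, a carbon-nitrogen single bond becomes a double bond and a carbon-oxygen double bond becomes a single bond; the steps of its class, steps that start from one molecule, taken from a public data set and computed anew, all share this pattern of bonds between the same elements. Membership goes by the changing bonds and by which of them share an atom, not by what else the molecule bears; the largest member has 10 non-hydrogen atoms.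

What is the starting molecule, then? You have an open-chain amino acid, `C#[C:8][CH:6]([NH2:4])C[C:3](=[O:7])O`: a chain of five carbons with the acid carbon C3 at one end, the triple bond at the other, and the amino group on C6 between them. N4 bears H4 and a second hydrogen. Which bonds change? C6-C8 breaks and the new bond C3-C8 forms. N4-H4 breaks and the new bond O7-H4 forms. C6-N4 rises to a double bond, and C3-O7 drops to a single bond. At the saddle point the reacting atoms form a ring of six atoms: C3, C8, C6, N4, H4 and O7. And what is new in the product, `[H]/[N:4]=[CH:6]/C[C:3](O)([OH:7])[C:8]#C`? It is an imine at C6, and C3 now bears the ethynyl group and two hydroxyl groups, one of them O7 with the former H4.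

Both barriers count from the minimum at the reactant end of the path, at B3LYP-D3(BJ)/def2-SVP in the gas phase, with geometries and harmonic frequencies of that level; in this class one molecule passes through the saddle point. The energy that vibrations keep at absolute zero, the zero-point energy, differs between starting point and saddle point: that difference is added to the electronic barrier. -3.0 kcal/mol: that is the correction of this step, whose barrier is 67.0 kcal/mol in electronic energy and 64.0 kcal/mol with zero-point energy. Counted over 53 of the class's steps, the correction has a median of -3.3 kcal/mol; the middle four fifths reach from -4.6 kcal/mol to -1.9 kcal/mol; the step told here lies inside that range. With only the electronic barrier of a further step in hand: take off 3.3 kcal/mol, keep 1.4 kcal/mol as margin; at least four of five counted steps lay inside. Checked on this step itself: 63.7 kcal/mol from the rule, 64.0 kcal/mol from the calculation, a distance of 0.3 kcal/mol, inside the margin.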